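`O=C1CC[N+:8](=[CH2:1])[N-:3]1.C[C:4](CO)=[CH2:7]`

Two bonds have to be made, C1-C4 and N3-C7, in the reaction `O=C1CC[N+:8](=[CH2:1])[N-:3]1.C[C:4](CO)=[CH2:7]>>C[C@:4]1(CO)[CH2:1][N:8]2CCC(=O)[N:3]2[CH2:7]1`. C1-N8 drops to a single bond, and C4-C7 drops to a single bond. As drawn, from left to right, this step is a 1,3-dipolar cycloaddition of an azomethine imine to an alkene. The transition state is endo, with methyl as the reference group.

How high is the barrier at this saddle point? Does it have one number or several, and from what is each one counted?

Energies are given in electronic energy at ωB97M-V/def2-TZVP//B3LYP-D3(BJ)/def2-SVP in the gas phase and a barrier is counted from the separated molecules, unless something else is named. On that footing the step carries a 13.3 kcal/mol barrier in electronic energy above the separated molecules at ωB97M-V/def2-TZVP//B3LYP-D3(BJ)/def2-SVP in the gas phase.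

What happens once vibrations enter the count? Zero-point energy is the vibrational energy that a molecule keeps even at the absolute zero of temperature. With it, the step carries a 14.9 kcal/mol barrier in electronic energy with zero-point energy above the separated molecules at ωB97M-V/def2-TZVP//B3LYP-D3(BJ)/def2-SVP in the gas phase. As a shift, the barrier, counted from the separated molecules, rises by 1.6 kcal/mol when electronic energy with zero-point energy takes the place of electronic energy at B3LYP-D3(BJ)/def2-SVP in the gas phase.

And enthalpy? The saddle point then stands at a 14.2 kcal/mol barrier in enthalpy above the separated molecules at ωB97M-V/def2-TZVP//B3LYP-D3(BJ)/def2-SVP in the gas phase. As a shift, the barrier, counted from the separated molecules, moves by 0.9 kcal/mol when enthalpy takes the place of electronic energy at B3LYP-D3(BJ)/def2-SVP in the gas phase: the two values count as about the same.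

What of free energy? The step now carries a 28.8 kcal/mol barrier in free energy (harmonic, 1 atm) above the separated molecules at ωB97M-V/def2-TZVP//B3LYP-D3(BJ)/def2-SVP in the gas phase, and the barrier, counted from the separated molecules, rises by 15.5 kcal/mol when free energy (harmonic, 1 atm) takes the place of electronic energy at B3LYP-D3(BJ)/def2-SVP in the gas phase.

Does the treatment of low modes move this number? After Grimme, the step carries a 28.8 kcal/mol barrier in free energy (low modes after Grimme, 1 atm) above the separated molecules at ωB97M-V/def2-TZVP//B3LYP-D3(BJ)/def2-SVP in the gas phase.

And the standard state? With the other standard state, the calculation arrives at a 26.9 kcal/mol barrier in free energy (low modes after Grimme, 1 M) above the separated molecules at ωB97M-V/def2-TZVP//B3LYP-D3(BJ)/def2-SVP in the gas phase, and the barrier, counted from the separated molecules, rises by 13.6 kcal/mol when free energy (low modes after Grimme, 1 M) takes the place of electronic energy at B3LYP-D3(BJ)/def2-SVP in the gas phase.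

From where is the barrier counted? Two partners offer two zeros, the separated molecules and the complex that they form. Counted from the complex of the two partners the barrier in electronic energy at B3LYP-D3(BJ)/def2-SVP in the gas phase is 14.1 kcal/mol higher than counted from the separated molecules. One caution: in a basis of this size each partner borrows the other's basis functions once the two are close, which lowers the complex and the transition state by a few kcal/mol against the separated molecules (basis-set superposition). The complex is the minimum at the reactant end of the path. Counted from it, the step carries a 23.5 kcal/mol barrier in electronic energy above the complex of the two partners at ωB97M-V/def2-TZVP//B3LYP-D3(BJ)/def2-SVP in the gas phase. In free energy with low modes after Grimme, the same zero yields a 25.5 kcal/mol barrier in free energy (low modes after Grimme, 1 M) above the complex of the two partners at ωB97M-V/def2-TZVP//B3LYP-D3(BJ)/def2-SVP in the gas phase.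

Where does the step lead? The path has a -32.4 kcal/mol reaction energy in electronic energy between the minima at the two ends of the path at ωB97M-V/def2-TZVP//B3LYP-D3(BJ)/def2-SVP in the gas phase. It also has a -26.5 kcal/mol reaction energy in electronic energy between the minima at the two ends of the path at B3LYP-D3(BJ)/def2-SVP in the gas phase.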